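`C[C:7]1=[C:4](C)[CH2:5][C:8](=[O:2])[CH2:9]1>>C[C:7]([C:4](C)=[CH2:5])=[CH2:9].[C-:8]#[O+:2]`

`CCOC(=O)[C:7]1=[C:4](C)[CH2:5][C:8](=[O:2])[CH2:9]1>>CCOC(=O)[C:7]([C:4](C)=[CH2:5])=[CH2:9].[C-:8]#[O+:2]`

The pair shown is made of two reactions of a single class: from left to right as drawn, a cheletropic loss of carbon monoxide from a cyclic ketone to a diene each time.

The methyl member and the ethoxycarbonyl member share one core on the left-hand side: a ketone with a five-membered ring and a ring double bond. The carbonyl carbon C8 carries O2 and is bonded to the ring methylene carbons C5 and C9. C4 and C7 are the two carbons of the double bond, with C4 bonded to C5 and C7 bonded to C9, and C4 carries a methyl group in each. The right-hand side of each reaction holds two molecules: carbon monoxide, made of C8 and O2, and an open-chain diene running C5, C4, C7, C9. C5-C8 and C9-C8 both break, and the ring is gone. C5-C4 rises to a double bond, C7-C9 rises to a double bond, and C4-C7 drops to a single bond. C8-O2, drawn double on the left, is drawn triple on the right. The one group that is changed sits on C7: a methyl group in the methyl member, an ethoxycarbonyl group, joined through its carbonyl carbon, in the ethoxycarbonyl member. On the left-hand side C7 is an atom whose bonds change, and C9 stands between it and C8. On the right-hand side the group stays on C7, an inner carbon of the diene, bonded to C4 and to the methylene end C9.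

In the solvent model no structure is relaxed again: reactants and products stand as optimised in the gas phase; what is compared throughout is the electronic reaction energy at B3LYP-D3(BJ)/def2-SVP; lower means more negative or less positive, and a lower member is named only where the two differ by more than 1.0 kcal/mol; both reaction energies are defined alike: the difference between the separate, relaxed molecules of the two sides, with the left-hand side subtracted.

The reaction energies in the gas phase are 31.6 kcal/mol (the methyl member) and 35.9 kcal/mol (the ethoxycarbonyl member): the methyl member is lower in reaction energy by 4.3 kcal/mol.

In a conductor-like polarizable continuum model of acetonitrile the reaction energy of the methyl member is 34.0 kcal/mol and that of the ethoxycarbonyl member 38.6 kcal/mol; the two differ by 4.6 kcal/mol, with the methyl member the lower.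

The difference, the ethoxycarbonyl member's reaction energy less the methyl member's, is what a formal exchange would cost or give: the ethoxycarbonyl member's reaction forwards together with the methyl member's backwards.

The step from the gas phase to the conductor-like model of acetonitrile changes the reaction energy of the methyl member by +2.4 kcal/mol and that of the ethoxycarbonyl member by +2.7 kcal/mol: the difference goes from +4.3 kcal/mol to +4.6 kcal/mol, a change of 0.3 kcal/mol.

For 320 pairs from 264 reactions of the class, the median sizes are 2.3 kcal/mol for the shift of a reaction energy and 0.4 kcal/mol for the change of a difference; in eight pairs out of ten the change stays at 0.9 kcal/mol or less; a lower member can be named in the gas phase in 192 pairs: in the conductor-like model of acetonitrile the same member is lower in 175, the other in none, and the call is too close in 17; that count includes this pair.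

For one more pair from the class, take the difference in the conductor-like model of acetonitrile to be its value in the gas phase: within 0.9 kcal/mol of that value eight times out of ten; the lower member stays the lower in 175 of 192 pairs that can be ranked; single reaction energies are shifted at least twice as much, 2.3 kcal/mol against 0.4 kcal/mol in the median; agreement between the two settings is counted; the accuracy of the continuum model is a separate matter.

For this pair the rule is off by 0.3 kcal/mol, a miss within the 0.9 kcal/mol that covers eight pairs in ten; the methyl member stays the lower member, in the gas phase and in the conductor-like model of acetonitrile.

How often such an estimate holds was counted on some computed cases of the class; for further cases it may hold less often.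

On the same geometries the more reliable ωB97M-V/def2-TZVP gives gas-phase reaction energies of +26.0 kcal/mol for the methyl member and +30.4 kcal/mol for the ethoxycarbonyl member.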